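Bonds to make and break in `C[C:7](/[CH:8]=[CH:1]/C1OCCO1)=[N+:5]=[N-:9]>>C[C:7]1=[CH:8][C@@H:1](C2OCCO2)[N:9]=[N:5]1`: C1-N9 forms, and nothing is drawn as breaking. As drawn, from left to right, this step is a 1,5-electrocyclisation of a vinyldiazo compound to a 3H-pyrazole. The reactant is an open chain with a diazo group at one end. C7 carries a methyl group, the vinyl carbon C8 and the diazo unit, in which N5 is the central nitrogen with the formal positive charge and N9 the terminal nitrogen with the formal negative charge. C8 bears one hydrogen and is double-bonded to C1, and the alkene is drawn trans. C1 bears one hydrogen and a dioxolane ring, attached through the ring carbon between the two oxygens. N9 and C1 are the two atoms that join. C1-C8 and C7-N5 drop to single bonds, and C8-C7 rises to a double bond. The product contains a new five-membered ring with two neighbouring nitrogens joined by a double bond. C1 is now a saturated stereocentre bearing N9, C8, its hydrogen and the dioxolane ring, and the formal charges are gone. Counted from the reactant at its lowest located minimum: electronic energies, gas phase, geometries from B3LYP-D3(BJ)/def2-SVP throughout. From B3LYP-D3(BJ)/def2-SVP to B3LYP-D3(BJ)/def2-TZVP this step's barrier goes from 25.5 kcal/mol to 25.4 kcal/mol: by -0.1 kcal/mol. In its class the 99 steps computed alike have a median move of +0.1 kcal/mol; eight of ten of those steps lie between -0.5 kcal/mol and +0.4 kcal/mol: this step lies inside that span. In the median the class hardly moves, by +0.1 kcal/mol: what matters is the allowance; for a next step computed alike, put the B3LYP-D3(BJ)/def2-TZVP barrier at the B3LYP-D3(BJ)/def2-SVP barrier plus the class's median, allowance 0.6 kcal/mol: in eight of ten cases or more a counted step stayed within the allowance. By themselves this step's two barriers differ by 0.1 kcal/mol; counting the median in, the sum is 25.6 kcal/mol, the distance 0.2 kcal/mol: within the allowance; on this step the median added makes the miss larger, not smaller. This step does not belong to the 99 steps counted.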